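`C1CC1[N+:2](=[CH2:9])[O-:3].C[C:4]#[C:8]c1ccccc1F`

Five atoms make the ring at the transition state: C9, N2, O3, C4 and C8. I write the step out for one member, the 2-fluorophenyl one: `C1CC1[N+:2](=[CH2:9])[O-:3].C[C:4]#[C:8]c1ccccc1F>>C[C:4]1=[C:8](c2ccccc2F)[CH2:9][N:2](C2CC2)[O:3]1`. Now I read it slowly, one partner at a time.

One partner is `[CH2:9]=[N+:2]([O-:3])C1CC1`. N2 carries a positive charge and O3 a negative one. C9 is a methylene end, double-bonded to N2. A three-membered carbon ring hangs on N2. No bond of that small ring changes in the drawing. I set it aside.

The other partner here is `C[C:4]#[C:8]c1ccccc1F`. C4 and C8 share a triple bond. C4 carries a methyl group. C8 carries a benzene ring, with fluorine on the ring carbon next to the point of attachment.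

The product is `C[C:4]1=[C:8](c2ccccc2F)[CH2:9][N:2](C2CC2)[O:3]1`. I compare it with the two partners, atom by atom. Two bonds form: C9-C8 and O3-C4. C9-N2 drops to a single bond. C8-C4 drops to a double bond. The product holds a five-membered ring, with O3 bonded to N2 and C4. The labels mean the same thing in all seven members, and this bond change is common to them.

What differs? One place: the group on C8. That group sits directly on a reacting atom, and it stays on that atom in the product. C4 keeps its methyl group throughout, and the partner with N2 never varies.

I sort the members by what is drawn on C8. Five carry a benzene ring: 2-fluorophenyl, pentafluorophenyl, 4-fluorophenyl, 3-chlorophenyl and 3,5-difluorophenyl. In these five, the halogen atoms decide the difference. The 4-fluorophenyl group has its fluorine across the ring from the attachment. The 3-chlorophenyl group has its chlorine one ring carbon past the neighbouring position. The pentafluorophenyl partner is the full case, `CC#Cc1c(F)c(F)c(F)c(F)c1F`, with fluorine on each free ring carbon.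

Two members carry an open carbon chain instead. The propyl partner is `C[C:4]#[C:8]CCC`, with a methylene carbon on C8. The isopropyl partner is `C[C:4]#[C:8]C(C)C`, where the carbon on C8 holds two methyl groups. That gives me two groups, and I keep them in mind.

Now my questions. How high is the climb for each member? Which other quantity changes along with it? I take one quantity at a time, and I stay with it until it is answered.

Energies come in here. Unless something else is named, an energy here is an electronic energy at ωB97M-V/def2-TZVP on geometries from B3LYP-D3(BJ)/def2-SVP in the gas phase and a barrier is counted from the complex of the two partners.

I start with the 2-fluorophenyl and propyl members, one from each group. The barrier in electronic energy above the complex of the two partners at ωB97M-V/def2-TZVP//B3LYP-D3(BJ)/def2-SVP in the gas phase for the 2-fluorophenyl member, 20.7 kcal/mol, and that for the propyl member, 20.4 kcal/mol, are about the same. The pentafluorophenyl member is my next stop. The lowest barrier in electronic energy above the complex of the two partners at ωB97M-V/def2-TZVP//B3LYP-D3(BJ)/def2-SVP in the gas phase in the series is 18.4 kcal/mol, for the pentafluorophenyl member. Two halogen members go side by side now. The barrier in electronic energy above the complex of the two partners at ωB97M-V/def2-TZVP//B3LYP-D3(BJ)/def2-SVP in the gas phase for the 4-fluorophenyl member, 21.5 kcal/mol, and that for the 3-chlorophenyl member, 20.6 kcal/mol, are about the same. Two members remain, again one from each group. The barrier in electronic energy above the complex of the two partners at ωB97M-V/def2-TZVP//B3LYP-D3(BJ)/def2-SVP in the gas phase for the isopropyl member, 20.0 kcal/mol, and that for the 3,5-difluorophenyl member, 20.1 kcal/mol, are about the same. How wide is the whole spread? The calculation puts it at a range of 3.1 kcal/mol between the lowest and the highest value of the barrier in electronic energy above the complex of the two partners at ωB97M-V/def2-TZVP//B3LYP-D3(BJ)/def2-SVP in the gas phase in the series.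

That settles the climb. I move to a geometry next, and I pick one distance: the new bond at C8, the atom with the varied group. I keep the sequence in which I met the members. The optimised structures have C9-C8 at 2.18 Å at the transition state of the 2-fluorophenyl member, and C9-C8 at 2.13 Å at the transition state of the propyl member. Next stand C9-C8 at 2.22 Å at the transition state of the pentafluorophenyl member, and C9-C8 at 2.17 Å at the transition state of the 4-fluorophenyl member. Three remain: C9-C8 at 2.19 Å at the transition state of the 3-chlorophenyl member, C9-C8 at 2.13 Å at the transition state of the isopropyl member, and C9-C8 at 2.19 Å at the transition state of the 3,5-difluorophenyl member.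

Does that distance go along with the barrier here?

Among the seven members, in four of the six pairs that differ in both, the lower barrier in electronic energy above the complex of the two partners at ωB97M-V/def2-TZVP//B3LYP-D3(BJ)/def2-SVP in the gas phase goes with the longer C9-C8 distance at the transition state, in the other two with the shorter: the two do not go one way together; in three further pairs the barrier differs though that distance does not.

Next I look at bond orders. By bond order is meant the Wiberg bond order in the IAO basis, at B3LYP-D3(BJ)/def2-SVP.

Where on the path does the saddle point stand? The transition state is early in all seven members.

How evenly do the two new bonds change, member by member? I begin with the benzene-ring group. C9-C8 and O3-C4 are about equally far along at the transition state of the 2-fluorophenyl member. C9-C8 and O3-C4 are about equally far along at the transition state of the pentafluorophenyl member. At the transition state of the 3-chlorophenyl member, C9-C8 and O3-C4 are about equally far along. C9-C8 and O3-C4 are about equally far along at the transition state of the 3,5-difluorophenyl member.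

For the 4-fluorophenyl member I set the two percentages side by side. C9-C8 has covered 35% of the way to its product bond order at the transition state of the 4-fluorophenyl member, and O3-C4 has covered 30% of the way to its product bond order.

Now the open chains, each with its own pair. C9-C8 has covered 37% of the way to its product bond order at the transition state of the propyl member, and O3-C4 has covered 27% of the way to its product bond order. C9-C8 has covered 37% of the way to its product bond order at the transition state of the isopropyl member, and O3-C4 has covered 27% of the way to its product bond order.

One more number grades the same question for each member, and I run through it once. The calculation has a synchronicity of 0.94 at the transition state of the 2-fluorophenyl member, and a synchronicity of 0.85 at the transition state of the propyl member. Beside these stand a synchronicity of 0.96 at the transition state of the pentafluorophenyl member, and a synchronicity of 0.92 at the transition state of the 4-fluorophenyl member. The remaining three are a synchronicity of 0.94 at the transition state of the 3-chlorophenyl member, a synchronicity of 0.85 at the transition state of the isopropyl member, and a synchronicity of 0.98 at the transition state of the 3,5-difluorophenyl member.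

One quantity is still open: the energy between the two ends of the path. I keep the same sequence, and I take the members in pairs. For the first pair I find a reaction energy for the 2-fluorophenyl member of -40.6 kcal/mol in electronic energy between the minima at the two ends of the path at ωB97M-V/def2-TZVP//B3LYP-D3(BJ)/def2-SVP in the gas phase, and a reaction energy for the propyl member of -40.2 kcal/mol in electronic energy between the minima at the two ends of the path at ωB97M-V/def2-TZVP//B3LYP-D3(BJ)/def2-SVP in the gas phase. The next pair brings a reaction energy for the pentafluorophenyl member of -42.9 kcal/mol in electronic energy between the minima at the two ends of the path at ωB97M-V/def2-TZVP//B3LYP-D3(BJ)/def2-SVP in the gas phase, and a reaction energy for the 4-fluorophenyl member of -40.8 kcal/mol in electronic energy between the minima at the two ends of the path at ωB97M-V/def2-TZVP//B3LYP-D3(BJ)/def2-SVP in the gas phase. Then I have a reaction energy for the 3-chlorophenyl member of -40.9 kcal/mol in electronic energy between the minima at the two ends of the path at ωB97M-V/def2-TZVP//B3LYP-D3(BJ)/def2-SVP in the gas phase, and a reaction energy for the isopropyl member of -40.2 kcal/mol in electronic energy between the minima at the two ends of the path at ωB97M-V/def2-TZVP//B3LYP-D3(BJ)/def2-SVP in the gas phase. One member remains, with a reaction energy for the 3,5-difluorophenyl member of -41.8 kcal/mol in electronic energy between the minima at the two ends of the path at ωB97M-V/def2-TZVP//B3LYP-D3(BJ)/def2-SVP in the gas phase.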